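What barrier and what reaction energy do four levels of theory assign to the step `CC[C:9]1=[CH:7][CH2:3][S:2](=O)(=O)[C:4]1(C)C>>CC[C:9]([CH:7]=[CH2:3])=[C:4](C)C.O=[S:2]=O`, all on one set of optimised structures?

Two bonds have to break, C3-S2 and C4-S2, and none is drawn as forming. Both of them end at S2, which stands between C3 and C4 in the five-membered ring of the reactant, and S2 departs with its two oxygens as a separate molecule. Among the carbon atoms of the ring, C3-C7 rises to a double bond, C9-C4 rises to a double bond, and C7-C9 drops to a single bond. C9 carries an ethyl group, C4 carries two methyl groups, C7 bears one hydrogen and C3 bears two. The step drawn here, read from left to right, is a cheletropic loss of sulfur dioxide from a 3-sulfolene to a diene.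

The drawing tells which bonds change, and it holds no energy. The saddle point and the minima on both sides were optimised at B3LYP-D3(BJ)/def2-SVP, and every other level enters as a single-point energy on those structures. What happens to the barrier on changing the basis set alone? What happens on changing functional and basis set at once? How high is the barrier at each level, and where do the separated products lie relative to the reactant? Unless something else is named, an energy here is an electronic energy at B3LYP-D3(BJ)/def2-SVP in the gas phase and a barrier is counted from the reactant at its lowest located minimum.

Start with the shifts, and with the same functional on another basis set: going from B3LYP-D3(BJ)/def2-SVP to B3LYP-D3(BJ)/6-31G(d)//B3LYP-D3(BJ)/def2-SVP, in electronic energy in the gas phase, raises the barrier, counted from the reactant at its lowest located minimum, by 2.5 kcal/mol. Next come two levels that differ from the geometry's own in functional and in basis set. For one of the pair, going from B3LYP-D3(BJ)/def2-SVP to M06-2X/def2-TZVP//B3LYP-D3(BJ)/def2-SVP, in electronic energy in the gas phase, raises the barrier, counted from the reactant at its lowest located minimum, by 12.6 kcal/mol. For the other, going from B3LYP-D3(BJ)/def2-SVP to PBE0-D3(BJ)/def2-TZVP//B3LYP-D3(BJ)/def2-SVP, in electronic energy in the gas phase, raises the barrier, counted from the reactant at its lowest located minimum, by 13.0 kcal/mol.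

Now the barriers themselves, in the same order. The reference point of the shifts is a 23.3 kcal/mol barrier above the reactant at its lowest located minimum, in electronic energy at B3LYP-D3(BJ)/def2-SVP in the gas phase. With the other basis set, the step has a 25.8 kcal/mol barrier above the reactant at its lowest located minimum, in electronic energy at B3LYP-D3(BJ)/6-31G(d)//B3LYP-D3(BJ)/def2-SVP in the gas phase. The next level assigns it a 35.9 kcal/mol barrier above the reactant at its lowest located minimum, in electronic energy at M06-2X/def2-TZVP//B3LYP-D3(BJ)/def2-SVP in the gas phase. The series of barriers closes with a 36.3 kcal/mol barrier above the reactant at its lowest located minimum, in electronic energy at PBE0-D3(BJ)/def2-TZVP//B3LYP-D3(BJ)/def2-SVP in the gas phase.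

The other end of the path remains: the separated products, the diene `C=CC(CC)=C(C)C` and sulfur dioxide `O=S=O`, set against the reactant. For the step as drawn, the calculation finds a 14.4 kcal/mol reaction energy between the separate, relaxed molecules of the two sides, in electronic energy at B3LYP-D3(BJ)/def2-SVP in the gas phase. With the other basis set, the step has a 16.8 kcal/mol reaction energy between the separate, relaxed molecules of the two sides, in electronic energy at B3LYP-D3(BJ)/6-31G(d)//B3LYP-D3(BJ)/def2-SVP in the gas phase. The next entry is a 22.0 kcal/mol reaction energy between the separate, relaxed molecules of the two sides, in electronic energy at M06-2X/def2-TZVP//B3LYP-D3(BJ)/def2-SVP in the gas phase. The series closes with a 28.3 kcal/mol reaction energy between the separate, relaxed molecules of the two sides, in electronic energy at PBE0-D3(BJ)/def2-TZVP//B3LYP-D3(BJ)/def2-SVP in the gas phase.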